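Let us begin with what the forecaster had in front of it and what it lacked. It had the structures, the bonds that change, the level and the medium, and it had no number of the calculation. We put the same drawing on the board: `C[c:8]1[n:1][n:5](-c2ccc(Cl)cc2)[c:6](=O)[o:9]1>>C[C:8]#[N+:1][N-:5]c1ccc(Cl)cc1.O=[C:6]=[O:9]`. As drawn, from left to right, this step is a loss of carbon dioxide from a 1,3,4-oxadiazol-2(3H)-one to a nitrile imine.

We read the drawing slowly. The reactant is a five-membered ring. Going round it we meet C8, N1, N5, C6 and O9. C8 carries a methyl group, N5 carries a chlorophenyl ring, and C6 carries an oxygen outside the ring. Two bonds break, C8-O9 and N5-C6. On the right we find two molecules. C6 departs with both its oxygens as carbon dioxide, and C8, N1 and N5 stay joined in a chain with the methyl group at one end and the aryl ring at the other. Between C8 and N1 the drawing now has a triple bond, with a positive charge on N1 and a negative charge on N5. The drawing holds no energy and no distance at the saddle point, and those the forecaster had to reason toward.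

The forecaster reasoned that the conjugated ring would cost a great deal to break. It reasoned that the nitrile imine would be a charge-separated dipole of high energy, stabilised only modestly by its two substituents. The forecaster inferred the size of the barrier from these two costs. The forecaster argued that the products would lie well above the reactant in electronic energy. It concluded that the transition state should resemble the products and that it would be late. The forecaster pictured the ring already opened at that point, with both breaking bonds stretched. It expected C8-O9 to be the longer of the two. The forecaster reasoned that loss of the oxygen would let C8 move toward a linear geometry, while the carbon dioxide fragment would still be partly bound through nitrogen.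

Now we turn to the calculation and bring the energies to the board. The level is ωB97M-V/def2-TZVP//B3LYP-D3(BJ)/def2-SVP in the gas phase and the energies are given in electronic energy, unless something else is named; a barrier is counted from the minimum at the reactant end of the path. We write down a reaction energy in electronic energy between the minima at the two ends of the path at ωB97M-V/def2-TZVP//B3LYP-D3(BJ)/def2-SVP in the gas phase that comes to 44.0 kcal/mol. Next on the board comes the climb to the saddle point: a barrier of 59.8 kcal/mol in electronic energy above the minimum at the reactant end of the path at ωB97M-V/def2-TZVP//B3LYP-D3(BJ)/def2-SVP in the gas phase. The blind forecast of 41.0 kcal/mol for the barrier in electronic energy above the minimum at the reactant end of the path at ωB97M-V/def2-TZVP//B3LYP-D3(BJ)/def2-SVP in the gas phase lies 18.8 kcal/mol under the calculated value.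

How does the path run between its two ends? The path runs in one stage.

Then the distances at the top of the climb. On the oxygen side of the ring, the calculation has C8-O9 at 1.36 Å at the reactant end of the path and C8-O9 at 2.29 Å at the transition state. The forecast of 2.05 Å for C8-O9 is 0.24 Å shorter than the calculated value. On the nitrogen side of the ring, the optimised structures give N5-C6 at 1.38 Å at the reactant end of the path and N5-C6 at 1.77 Å at the transition state. The forecast of 1.90 Å for N5-C6 is 0.13 Å longer than the calculated value and counts as a hit.

A second measure now joins the distances. The charges are IAO charges and the bond orders are of Wiberg's kind, in the IAO basis, at B3LYP-D3(BJ)/def2-SVP. The two ring bonds come out with a C8-O9 bond order of 0.15 at the transition state and an N5-C6 bond order of 0.53. Inside the two fragments stand a C8-N1 bond order of 2.23, a C6-O9 bond order of 1.61 and an N1-N5 bond order of 1.24.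

We pair the charges atom by atom. For the oxygen in the ring the pair is O9 with a charge of -0.30 e at the reactant end of the path and O9 with a charge of -0.49 e at the transition state. On the nitrogen that carries the aryl ring we have N5 with a charge of -0.05 e at the reactant end of the path and N5 with a charge of -0.15 e at the transition state. The carbon bearing the methyl group shows C8 with a charge of 0.32 e at the reactant end of the path and C8 with a charge of 0.25 e at the transition state. The carbon that departs in carbon dioxide shows C6 with a charge of 0.54 e at the reactant end of the path and C6 with a charge of 0.59 e at the transition state.

How far have the two cuts come by the top of the climb? C8-O9 has covered 86% of the way to its product bond order, and N5-C6 has covered 54% of the way to its product bond order. The two breaking bonds have made 70% of their change in bond order on average. On the look of this transition state, the blind forecast that the transition state would be late holds: this is a late transition state.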